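`[H]/[N:7]=[CH:9]\OC.C[CH2:4][OH:8]`

The bonds C4-N7, O8-C9 and C4-O8 are the ones you have to make and break in `[H]/[N:7]=[CH:9]\OC.C[CH2:4][OH:8]>>CO[CH:9]([NH:7][CH2:4]C)[OH:8]`. A carbon-nitrogen bond forms, a carbon-oxygen bond forms, a carbon-oxygen bond breaks and a carbon-nitrogen double bond becomes a single bond: this pattern the step shares with the other members of its class, steps that start from two molecules, all from a public data set, all recomputed alike. For the class it counts which bonds change and which of them share an atom, nothing else in the molecules; no member has more than 10 non-hydrogen atoms. What are the two molecules? On the left you have an imidate, with N7 joined to C9 by a double bond; N7 carries one hydrogen, and C9 carries one hydrogen and a methoxy group. Its partner is ethanol, whose methylene carbon C4 carries the methyl group and two hydrogens and is bonded to the hydroxyl oxygen O8. What happens to ethanol? C4-O8 breaks, and the molecule comes apart into an ethyl group on C4 and a hydroxyl group on O8. What happens to the imidate? C9-N7 drops to a single bond, and each of its two atoms takes up one of those groups. Where do you find the ring? At the saddle point, where the reacting atoms C4, N7, C9 and O8 form a ring of four atoms. What is new in the product? N7 now bears the ethyl group through the new bond C4-N7, and C9 bears the hydroxyl group through the new bond O8-C9, which gives C9 four single bonds. Geometries from B3LYP-D3(BJ)/def2-SVP; on them electronic energies in the gas phase, barriers from the separated molecules. 74.1 kcal/mol at B3LYP-D3(BJ)/def2-SVP, 78.7 kcal/mol at ωB97M-V/def2-TZVP: this step's barrier moves by +4.6 kcal/mol between the two. The 70 steps of its class computed alike show +4.3 kcal/mol in the median for that change, eight of ten between +2.3 kcal/mol and +7.9 kcal/mol: this step lies inside that span. Take the barrier at B3LYP-D3(BJ)/def2-SVP of a next step computed alike and add the median of its class; the barrier at ωB97M-V/def2-TZVP should lie within 3.6 kcal/mol of that: eight of ten or more of the counted steps lay inside. Left as it stands, this step's 74.1 kcal/mol at B3LYP-D3(BJ)/def2-SVP lies 4.6 kcal/mol from its barrier at ωB97M-V/def2-TZVP; the class's median added gives a sum of 78.4 kcal/mol, 0.3 kcal/mol away: within the allowance. This step is one of the 70 steps counted.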